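`CO[B:8](OC)[CH2:1][C:6]#[CH:7].COC(=O)[CH:4]=[O:2]`

The bonds C7-C4, B8-O2 and C1-B8 are the ones to be made and broken in `CO[B:8](OC)[CH2:1][C:6]#[CH:7].COC(=O)[CH:4]=[O:2]>>COC(=O)[C@@H:4]([CH:7]=[C:6]=[CH2:1])[O:2][B:8](OC)OC`. The step drawn here, read from left to right, is a propargylboration of an aldehyde, in which the far end of the triple bond takes the carbonyl carbon over a ring of six.

The left side holds two molecules. One is a boron compound: B8 carries two methoxy groups and the methylene carbon C1, C1 is bonded to C6, and C6 is joined by a triple bond to C7, a terminal carbon with one hydrogen. In the other, a methyl ester group sits on C4, which also bears one hydrogen and is doubly bonded to O2. The right side holds one molecule, in which C1, C6 and C7 make up an allene. The new bonds are C7-C4 and B8-O2, and C1-B8 is gone: B8 passes from C1 to O2. C6-C1 rises to a double bond, O2-C4 drops to a single bond, and C7-C6 is a double bond where the left side has a triple bond. On the right, C4 carries its hydrogen, the ester group, O2 and C7, and is drawn with one defined configuration. B8 there carries three oxygens: O2 and those of the two methoxy groups.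

The geometries come from B3LYP-D3(BJ)/def2-SVP and stay the same at both levels; each reaction energy is taken between the separate, relaxed molecules of the two sides; the energies are electronic, in the gas phase. This step's reaction energy reads -54.0 kcal/mol at B3LYP-D3(BJ)/def2-SVP and -48.3 kcal/mol at B3LYP-D3(BJ)/def2-TZVP; that is a shift of +5.7 kcal/mol. In this class, with 34 steps counted, the median shift is +5.3 kcal/mol, with eight of ten between +4.8 kcal/mol and +6.3 kcal/mol; this step is among those counted and lies inside that span. For a further step in this class, add 5.3 kcal/mol to the value at B3LYP-D3(BJ)/def2-SVP, and the result estimates its reaction energy at B3LYP-D3(BJ)/def2-TZVP, give or take 1.0 kcal/mol, that span's farthest reach from its median; such a margin covers the move from one level to the other and says nothing of the error left at the second. Applied to this step, the rule turns -54.0 kcal/mol into -48.7 kcal/mol (plus 5.3 kcal/mol); the calculation at B3LYP-D3(BJ)/def2-TZVP has -48.3 kcal/mol, 0.4 kcal/mol away, inside the margin.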